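The labels of `CC[C@@]1([OH:1])C=C(C(=O)NCc2cc3ccccc3[n+]([O-])c2)COC1=O.Cn1cc[n+:4]([C:9](C)=O)c1.CC(C)C(=O)[O-:7]>>CC[C@@]1([O:1][C:9](C)=O)C=C(C(=O)NCc2cc3ccccc3[n+]([O-])c2)COC1=O.CC(C)C(=O)[OH:7].Cn1cc[n:4]c1` name the bonds to be made and broken. O1-C9 forms and H1-O7 forms; C9-N4 breaks and O1-H1 breaks. The drawing shows an acyl transfer from an acyl imidazolium ion to an alcohol, with a carboxylate taking the proton.

What surrounds these atoms can be read off the drawing. The substrate holds a ring of six atoms, closed by an ester group. O1 is the hydroxyl oxygen, and H1 is its hydrogen. The ring carbon bearing O1 also bears an ethyl group and adjoins the carbonyl carbon of the ester group. The amide side chain, on the alkene carbon of that ring, holds none of the named atoms. In the acetyl methylimidazolium, C9 is the carbonyl carbon; it bears a methyl group and is bonded to N4, the ring nitrogen with the formal positive charge. The second ring nitrogen carries a methyl group. In the isobutyrate, O7 is the oxygen with the formal negative charge, and the carboxylate carbon bears an isopropyl group.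

Two questions are open. How long are these bonds at the transition state, and where does H1 stand between O1 and O7? How far has each bond changed there? In what comes next, the bond orders are Wiberg's, computed with GFN2-xTB.

The computed geometries give C9-N4 measuring 1.45 Å at the path's start and an O1-H1 distance of 0.99 Å at the reactant end. The saddle point shows 1.83 Å for O1-C9 and 1.07 Å for H1-O7 and 1.54 Å for C9-N4 and 1.43 Å for O1-H1. The new bonds are defined by an O1-C9 distance of 1.35 Å at the path's product end and an H1-O7 distance of 1.02 Å at the product end.

What of the bond orders in the picture of the saddle point? For the forming bonds, the calculation yields an O1-C9 bond order of 0.45 at the saddle and an H1-O7 bond order of 0.63. For the breaking bonds, it has a C9-N4 bond order of 0.79 and an O1-H1 bond order of 0.20.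

What does this arrangement cost in energy? For the energies, values are gas-phase electronic energy, measured from the starting minimum; at the start of the path the molecules form one complex. The neural network potential OrbMol v2 supplied both geometries and energies. The potential stands in for ωB97M-V with def2-TZVPD. The electronic energies were corrected by a small network trained on related steps at the potential's target DFT level. How high is the step? The calculation gives a barrier that comes to 15.7 kcal/mol. And where does the step finish? The products come with an energy change of -17.9 kcal/mol from the first minimum to the last, the products staying together as one complex. The barrier is counted from one conformer and arrangement of the partners, and a lower one may exist. Zero-point energy is left out of the electronic energies, while a hydrogen moves in this step. The drawing leaves out a hydrogen bond from the former H1 to N4, present at the end. Not drawn is a hydrogen bond at all three points, from a hydrogen on nitrogen that stays on its atom to an oxygen (two bonds from O7). The path ends with the imidazole off the carbon, and a shallow adduct in between cannot be ruled out at the reference level.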